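`[Rh+2:1]<-1<-2<-3<-4([O:5]C(=[O:3])C(C)(C)C)(<-[n:2]5c(cc(C)nc5-c5[cH:6]cc([N+]([O-])=O)o5)C)<-[c]5([c-]1([c]4([c]3([c]52C)C)C)C)C`

The organic partner is a pyrimidine with two methyl groups, held on Rh1 through N2, and the carbon between its two ring nitrogens carries a furan ring with a nitro group. You asked how the furan carbon C6, which holds H6, comes to sit on the metal, and the step itself is the place to begin: `[Rh+2:1]<-1<-2<-3<-4([O:5]C(=[O:3])C(C)(C)C)(<-[n:2]5c(cc(C)nc5-c5[cH:6]cc([N+]([O-])=O)o5)C)<-[c]5([c-]1([c]4([c]3([c]52C)C)C)C)C>>[Rh+2:1]<-1<-2<-3<-45(<-[n:2]6c(cc(C)nc6-c6[c:6]5cc(o6)[N+](=O)[O-])C)(<-[c]5(C)[c-]1([c]4([c]3(C)[c]25C)C)C)<-[O:5]=C(C(C)(C)C)[OH:3]` The step is a metalation of an aromatic carbon by rhodium, with the proton passed to a bound carboxylate. What sits on the metal besides the pyrimidine? In the starting complex Rh1 bears pentamethylcyclopentadienyl and pivalate. Energies and geometries were taken from the neural network potential OrbMol v2. Which atoms move? As drawn, Rh1-C6 and H6-O3 form, and C6-H6 breaks. C6 stands beside the carbon that joins the furan to the pyrimidine, and the new bond closes a ring of five atoms: Rh1, N2, the two junction carbons and C6. Three things stay open in the drawing. Does C6 touch the metal before the step begins? Though it is not drawn, at the start C6 is in contact with Rh1. Which form counts as the start? The start is the form with one arm of the carboxylate free, and the cost of getting there from the chelate is left out. What charge does the whole carry? The system is a cation with one charge, treated without a counterion.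

Now follow the atoms along the path. How far has the metal come? Rh1-C6 is 2.24 Å in the transition structure, against 2.60 Å in the reactant form and 2.04 Å in the product form. Where is the hydrogen on its way across? C6-H6 is 1.08 Å in the reactant form and 1.32 Å at the saddle, and at the saddle point H6-O3 is 1.31 Å, in the product form 0.98 Å. What line does it travel? At the transition state the angle C6-H6-O3 comes to 169°. What shape does the new ring take around the metal? The angle N2-Rh1-C6 is 79° at the saddle point and 78° in the product form, and the angle O5-Rh1-C6 measures 98° in the transition structure. The end drawing leaves the new carboxylic acid on Rh1 through O5, and that contact can be followed from start to finish. Rh1-O5 moves from 2.05 Å through 2.10 Å at the transition state to 2.17 Å.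

Now for the energies, beginning with where they come from. OrbMol v2 approximates ωB97M-V/def2-TZVPD; a small network taught at that level on similar steps corrected its electronic energies. Zero-point energy is missing from the electronic energies, while a hydrogen moves in this step. Gas-phase electronic energy is meant, counted from the first minimum. Going forward, the step must pass a barrier of 10.0 kcal/mol. A single initial conformer stands behind the barrier. The second minimum sits 5.8 kcal/mol below the first. From there, the product form faces an activation barrier of 15.8 kcal/mol for the way back.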